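How far along its path does the saddle point of this step lie, and where does that place it among the steps of its class?

We begin at the reactant end of the path, before any bond has started to change. The reaction as drawn is `CC(=O)OCC[c:7]1[n:1][n:9][n:8](C)[n:5]1>>CC(=O)OCC[C:7]#[N+:5][N-:8]C.[N:1]#[N:9]`. The step drawn here, read from left to right, is a loss of dinitrogen from a 2,5-disubstituted tetrazole to a nitrile imine.

Take the reactant, `CC(=O)OCC[c:7]1[n:1][n:9][n:8](C)[n:5]1`, and read it slowly. It holds a five-membered ring of one carbon and four nitrogen atoms. Walk round that ring from C7: the next atoms are N1, N9, N8 and N5, and N5 is bonded back to C7. C7 has two nitrogen neighbours, N1 on one side and N5 on the other, and N8 has N9 and N5 as its neighbours in the ring.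

Now the groups. C7 is the one ring carbon, and it carries a chain of two methylene groups that ends at the single-bonded oxygen of an ester group, an acetate. N8 carries a methyl group. N1, N9 and N5 carry no group; they are bare ring nitrogens. N5 stands between the two substituted ring atoms, C7 and N8, and N1 and N9 make up the stretch of the ring on the other side.

Next, the bonds. C7-N1 breaks. N8-N9 breaks. These two ring bonds flank the pair N1 and N9, and cutting both opens the ring and sets that pair free as a separate molecule, `[N:1]#[N:9]`. No bond forms between atoms that started apart. In that product, N9-N1 is drawn as a triple bond. The other product is `C[N-:8][N+:5]#[C:7]CCOC(C)=O`. It keeps the chain and ester group on C7, the methyl group on N8, and the connection from C7 through N5 to N8. In it C7-N5 is drawn as a triple bond, N5 bears a positive formal charge and N8 a negative formal charge. Both products are open molecules, with the ring gone.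

At the saddle point, then, how far have C7-N1 and N8-N9 come on their way from the reactant to these two products?

Counted from the minimum at the reactant end of the path, the energies are electronic, at B3LYP-D3(BJ)/def2-SVP in the gas phase; how far a bond has come is measured by the share made of its change in Wiberg bond order from end to end of the path. This step's barrier is 45.6 kcal/mol and its reaction energy +22.5 kcal/mol. The saddle point in numbers: C7-N1 1.78 Å (bond order 0.54) and N8-N9 2.16 Å (bond order 0.33). At the saddle point the two breaking bonds have come 67% of their way on the mean; its class, 74 steps computed alike, has a median of 68%, with eight of ten from 67% to 71%: this step lies at the lower edge of that span, within a point of its end. Up to a reaction energy of +20.4 kcal/mol, their median, these steps make up the less uphill half, with saddle points at a median of 68%; the other half at 69%: within a point of each other: in this class the two halves do not part; this step is of the more uphill half. Three classes, computed alike and ordered by their median reaction energies, each with that median and, behind it, the median of how far the bonds have come at its saddle points: a 1,3-dipolar cycloaddition of a nitrile oxide to an alkene, 1,461 steps: -34.6 kcal/mol, 26%; a 6 pi electrocyclic ring closure, 174 steps: -22.7 kcal/mol, 40%; this step's class, 74 steps: +20.4 kcal/mol, 68%. Eight of ten or more of the steps of this step's class keep within 3 points of its median; allow for as much on a next step of the class. At the more reliable ωB97M-V/def2-TZVP the median reaction energy for the 1,3-dipolar cycloaddition of a nitrile oxide to an alkene would be about -45 kcal/mol in place of -34.6 kcal/mol.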